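`FC[C:7](CF)=[O+:4][O-:9].[OH2:8]`

Question: which bonds are new and which are gone when this carbonyl oxide meets one water molecule? Two fluoromethyl groups sit on C7 of the carbonyl oxide `FC[C:7](CF)=[O+:4][O-:9]`, each with one fluorine on the carbon next to C7. C7 is drawn double-bonded to O4, which bears a formal positive charge and is joined to O9, which bears a formal negative charge. The partner is water, `[OH2:8]`, with O8 and H8 as its reacting atoms, and the product is `FC[C:7](CF)([O:4][OH:9])[OH:8]`. As drawn, from left to right, this step is an addition of the O-H bond of a single water or alcohol molecule across a carbonyl oxide, computed in the gas phase. On the product side, C7-O8 forms and joins the water oxygen to C7. O9-H8 forms as well, and O8-H8 breaks: H8 passes from O8 to O9. C7-O4 drops to a single bond. C7 now carries four single bonds: to the two fluoromethyl carbons, to O8 of a hydroxyl group, and to O4, which with O9 and H8 makes a hydroperoxy group. The product is a neutral molecule, with no formal charge on O4 or O9. Reaction energies are differences between the separate, relaxed molecules of the two sides; electronic energies in the gas phase are used throughout; both levels are run on one set of geometries, from B3LYP-D3(BJ)/def2-SVP. From B3LYP/def2-SVP to B3LYP-D3(BJ)/def2-SVP this step's reaction energy goes from -48.6 kcal/mol to -51.3 kcal/mol: the reaction energy shifts by -2.7 kcal/mol. Over 95 counted steps of this class, the shift has a median of -4.5 kcal/mol, eight of ten from -6.9 kcal/mol to -2.8 kcal/mol; this step is among those counted and lies over that span. For a further step of this class, take 4.5 kcal/mol off its reaction energy at B3LYP/def2-SVP to estimate the one at B3LYP-D3(BJ)/def2-SVP, allowing 2.4 kcal/mol, as far as that span reaches from the median; such a margin covers the move from one level to the other and says nothing of the error left at the second. For this step the rule yields -48.6 kcal/mol less 4.5 kcal/mol, that is -53.1 kcal/mol, where B3LYP-D3(BJ)/def2-SVP gives -51.3 kcal/mol, a gap of 1.8 kcal/mol, inside the margin; a step beyond the span's end nearer the median can still lie inside the margin, which is the span's longer side.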